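Which bonds have to be made and broken in `C[C:8](C)=[O+:9][O-:1].C1CC(CC[SH:7])C1>>C[C:8](C)([O:9][OH:1])[S:7]CCC1CCC1`? C8-S7 and O1-H7 are new on the product side, and S7-H7 is gone.

The step drawn here, read from left to right, is an addition of the S-H bond of a single thiol molecule across a carbonyl oxide, computed in the gas phase.

What does the left side hold? Two separate molecules. In the first, C8 is double-bonded to O9 and O9 is single-bonded to O1; the drawing puts a formal plus charge on O9 and a formal minus charge on O1. Two methyl groups sit at C8.

In the second molecule, a thiol, S7 carries H7 and a two-carbon chain. The far end of that chain is attached to a cyclobutane ring, a ring of four carbons.

What does the right side hold? One neutral molecule, with every atom of both starting molecules in it and no formal charge left on O9 or O1. C8-O9 drops to a single bond. C8 is now a saturated carbon that joins the sulfur of the former thiol to the oxygen pair of the former carbonyl oxide. O1 ends that oxygen pair as a hydroperoxy group, with the former H7 as its hydrogen. S7 has become a sulfide sulfur, with C8 in the place that H7 held.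

The geometries, the harmonic frequencies and the energies all come from one level, B3LYP-D3(BJ)/def2-SVP in the gas phase; in this class two molecules become one; for both reaction energies the reactant side's energy is taken off the product side's: a difference between the separate, relaxed molecules of the two sides; 298.15 K, every species an ideal gas at 1 atm; the entropy term means minus the temperature times the entropy of the product side less that of the reactant side, so lost entropy shows as a plus.

This step has an electronic reaction energy of -42.4 kcal/mol; in free energy it stands at -24.5 kcal/mol: a correction of +17.9 kcal/mol.

+14.0 kcal/mol is the entropy term by itself: two freely moving molecules have become one, which trades translation and rotation for vibration; the rest of the correction, +3.9 kcal/mol, is zero-point energy and thermal enthalpy.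

Class aside, over 30,148 computed steps in which two molecules become one, none larger than 28 non-hydrogen atoms, the corrections have their median at +18.1 kcal/mol; +16.0 kcal/mol to +19.8 kcal/mol holds four in five; for a similar step of a class not counted here the rule by the count of molecules says: add 18.1 kcal/mol to its electronic reaction energy; margin 2.1 kcal/mol. The margin is too narrow for some kinds of joining, though, whose correction is only about 15 kcal/mol.

Counting this class alone, 92 steps give a median correction of +17.8 kcal/mol, four in five between +17.0 kcal/mol and +19.1 kcal/mol; this step's own correction lies inside that range.

For a further step of the class: add 17.8 kcal/mol to its electronic reaction energy to obtain the one in free energy; margin 1.3 kcal/mol, and at least four in five of the counted corrections lie that near the median; a margin here is on the correction alone, not on the reaction energy's own accuracy.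

Worked on this step, the rule by the count of molecules gives -24.3 kcal/mol; the calculation has -24.5 kcal/mol; the two lie 0.2 kcal/mol apart, inside the count's margin of 2.1 kcal/mol.

By the class's median, -42.4 kcal/mol plus 17.8 kcal/mol, the estimate for this step is -24.6 kcal/mol: a gap of 0.1 kcal/mol to the computed -24.5 kcal/mol, inside the class's margin of 1.3 kcal/mol; the nearer estimate is the class's.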